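`CN(C)[C@H]1[C@H](C=O)[C@@H:1]2[C:5](=O)[O:6][C@H:3]1[CH:2]=[CH:9]2`

Two bonds have to break, C1-C5 and C3-O6, on the way through `CN(C)[C@H]1[C@H](C=O)[C@@H:1]2[C:5](=O)[O:6][C@H:3]1[CH:2]=[CH:9]2>>O=[C:5]=[O:6].CN(C)[C@H]1[C@H](C=O)[CH:1]=[CH:9][CH:2]=[CH:3]1`. Nothing new has to form between atoms that start apart. I read the labels. C5 is the carbonyl carbon of the ester bridge, and O6 is the ring oxygen of that bridge. C1 and C3 are the two bridgeheads. C1 carries C5 and C9. C3 carries O6 and C2. C2 and C9 share the double bond of a second bridge. The third bridge holds two saturated carbons: the one bonded to C1 bears the aldehyde group, and the one bonded to C3 bears the dimethylamino group. Neither group is touched. C5 leaves with O6 and its carbonyl oxygen as carbon dioxide, and C5-O6 rises to a double bond. In the ring, C1-C9 rises to a double bond, C2-C3 rises to a double bond, and C9-C2 drops to a single bond. What stays is a six-membered carbon ring whose two double bonds are joined by one single bond. As drawn, from left to right, this step is a retro-Diels-Alder loss of carbon dioxide from the bicyclic adduct of a 2-pyrone and an alkene.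

The saddle point and the minima on both sides were optimised at B3LYP-D3(BJ)/def2-SVP in the gas phase, and I keep those geometries throughout. Every other level is a single point on them. How high does the saddle point stand above the reactant? What does each other level do to that number? And what happens to the reaction energy from level to level? Energies are given in electronic energy at B3LYP-D3(BJ)/def2-SVP in the gas phase, unless something else is named, and a barrier is counted from the reactant at its lowest located minimum.

I take the shifts before any barrier, and I go through the levels name by name. I begin with the level that shares the basis set and the stem of the name of the geometry's own level. Going from B3LYP-D3(BJ)/def2-SVP to B3LYP/def2-SVP//B3LYP-D3(BJ)/def2-SVP, in electronic energy in the gas phase, moves the barrier, counted from the reactant at its lowest located minimum, by 0.5 kcal/mol, which counts as about the same. Then I change the name and keep the basis set. Going from B3LYP-D3(BJ)/def2-SVP to ωB97X-D/def2-SVP//B3LYP-D3(BJ)/def2-SVP, in electronic energy in the gas phase, raises the barrier, counted from the reactant at its lowest located minimum, by 7.3 kcal/mol. Then I keep that name and change the basis set. Going from B3LYP-D3(BJ)/def2-SVP to ωB97X-D/def2-TZVP//B3LYP-D3(BJ)/def2-SVP, in electronic energy in the gas phase, raises the barrier, counted from the reactant at its lowest located minimum, by 5.3 kcal/mol. The last level has a name and a basis set of its own. Going from B3LYP-D3(BJ)/def2-SVP to M06-2X/6-311+G(d,p)//B3LYP-D3(BJ)/def2-SVP, in electronic energy in the gas phase, raises the barrier, counted from the reactant at its lowest located minimum, by 7.1 kcal/mol.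

Now the barriers themselves, in that order. The calculation gives the step a barrier in electronic energy above the reactant at its lowest located minimum at B3LYP-D3(BJ)/def2-SVP in the gas phase that comes to 30.3 kcal/mol. Beside it stands a barrier in electronic energy above the reactant at its lowest located minimum at B3LYP/def2-SVP//B3LYP-D3(BJ)/def2-SVP in the gas phase that comes to 30.8 kcal/mol. Then the step shows a barrier in electronic energy above the reactant at its lowest located minimum at ωB97X-D/def2-SVP//B3LYP-D3(BJ)/def2-SVP in the gas phase that comes to 37.6 kcal/mol. With the other basis set I read a barrier in electronic energy above the reactant at its lowest located minimum at ωB97X-D/def2-TZVP//B3LYP-D3(BJ)/def2-SVP in the gas phase that comes to 35.6 kcal/mol. I end the barriers with a barrier in electronic energy above the reactant at its lowest located minimum at M06-2X/6-311+G(d,p)//B3LYP-D3(BJ)/def2-SVP in the gas phase that comes to 37.4 kcal/mol.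

What about the whole step, from `CN(C)[C@H]1[C@H](C=O)[C@H]2C=C[C@@H]1OC2=O` to `O=C=O` and `CN(C)[C@@H]1C=CC=C[C@H]1C=O`? For the step as drawn the calculation has a reaction energy in electronic energy between the separate, relaxed molecules of the two sides at B3LYP-D3(BJ)/def2-SVP in the gas phase that comes to -5.5 kcal/mol. Next stands a reaction energy in electronic energy between the separate, relaxed molecules of the two sides at B3LYP/def2-SVP//B3LYP-D3(BJ)/def2-SVP in the gas phase that comes to -11.3 kcal/mol. Then comes a reaction energy in electronic energy between the separate, relaxed molecules of the two sides at ωB97X-D/def2-SVP//B3LYP-D3(BJ)/def2-SVP in the gas phase that comes to -2.3 kcal/mol. The change of basis set brings a reaction energy in electronic energy between the separate, relaxed molecules of the two sides at ωB97X-D/def2-TZVP//B3LYP-D3(BJ)/def2-SVP in the gas phase that comes to -8.4 kcal/mol. I close on a reaction energy in electronic energy between the separate, relaxed molecules of the two sides at M06-2X/6-311+G(d,p)//B3LYP-D3(BJ)/def2-SVP in the gas phase that comes to -5.2 kcal/mol.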